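`C/[N+:1]([O-:4])=[CH:9]/C1CC1.CC[C:5]#[C:7]C`

Look at one group, class: the ethyl on C5 of `CC[C:5]#[C:7]C` gives way to the methoxymethyl on C5 of `COC[C:5]#[C:7]C`, and nothing else in the pair differs. Both molecules meet the same partner, `C/[N+:1]([O-:4])=[CH:9]/C1CC1`. Here is the ethyl reaction as drawn: `C/[N+:1]([O-:4])=[CH:9]/C1CC1.CC[C:5]#[C:7]C>>CC[C:5]1=[C:7](C)[O:4][N:1](C)[C@@H:9]1C1CC1`. The methoxymethyl reaction is drawn the same way: `C/[N+:1]([O-:4])=[CH:9]/C1CC1.COC[C:5]#[C:7]C>>COC[C:5]1=[C:7](C)[O:4][N:1](C)[C@@H:9]1C1CC1`.

Read it with me. C9 bonds to C5 and O4 bonds to C7, so two bonds form and a ring of five atoms closes. C9-N1 drops to a single bond, and C5-C7 drops from a triple to a double bond. Where does your changed group sit? Directly on C5, an atom that gains a bond in this step. That leaves you some open questions. What does the swap do to the barrier? Does the new bond at C5 look any different at the transition state? And the bond at the other end, O4-C7?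

Start with the energies. The level is ωB97M-V/def2-TZVP//B3LYP-D3(BJ)/def2-SVP in the gas phase, the energies are given in electronic energy and a barrier is counted from the separated molecules, unless something else is named. For this pair, going from the ethyl member to the methoxymethyl member lowers the barrier in electronic energy above the separated molecules at ωB97M-V/def2-TZVP//B3LYP-D3(BJ)/def2-SVP in the gas phase by 4.4 kcal/mol, from 15.5 kcal/mol to 11.1 kcal/mol.

Now look at each transition state, bond by bond. By bond order is meant the Wiberg bond order in the IAO basis, by charge the IAO charge, at B3LYP-D3(BJ)/def2-SVP. The group stands on C5. The bond to ask about next is C9-C5. How long is it? The ethyl member shows lengths of 2.20 Å for C9-C5 and 2.14 Å for O4-C7 at the transition state of the ethyl member, and the methoxymethyl member shows lengths of 2.21 Å for C9-C5 and 2.10 Å for O4-C7 at the transition state of the methoxymethyl member. Set side by side, the two members are about the same in the C9-C5 distance, the charge on C9 and the charge on O4, all at the transition state.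

Now turn to O4-C7, formed at the other carbon of the triple bond. Does it differ between the members? O4-C7 at the transition state of the methoxymethyl member, 2.10 Å, is shorter than that bond at the transition state of the ethyl member, 2.14 Å.

What about the charge on the carbon that carries your group? The charge on C5 at the transition state of the ethyl member, -0.12 e, is more positive than that at the transition state of the methoxymethyl member, -0.16 e. And at its neighbour, C7? The ethyl member has a charge of 0.00 e on C7 at the transition state of the ethyl member, and the methoxymethyl member has a charge of 0.02 e on C7 at the transition state of the methoxymethyl member.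

How far along the path do these saddle points stand? The transition state is early in both members. Where does each step end, then? The reaction energy in electronic energy between the separate, relaxed molecules of the two sides at ωB97M-V/def2-TZVP//B3LYP-D3(BJ)/def2-SVP in the gas phase for the methoxymethyl member, -51.9 kcal/mol, is lower than that for the ethyl member, -48.5 kcal/mol. Back to the barrier for one closing comparison: the barrier in electronic energy above the separated molecules at B3LYP-D3(BJ)/def2-SVP in the gas phase for the methoxymethyl member, 6.0 kcal/mol, is lower than that for the ethyl member, 11.0 kcal/mol.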